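`C[C:7](N)=[C:6](C)C.C[C:8](=O)[NH2:9]`

You have to make C8-C7 and N9-C6 and break C8-N9 in this step: `C[C:7](N)=[C:6](C)C.C[C:8](=O)[NH2:9]>>C[C:8](=O)[C:7](C)(N)[C:6](C)(C)[NH2:9]`. This step is classed by the bonds that change in it: a carbon-carbon bond forms, a carbon-nitrogen bond forms, a carbon-nitrogen bond breaks and a carbon-carbon double bond becomes a single bond; the other members are steps that start from two molecules, taken from a public data set and computed anew, that share this pattern. The sorting looks at the changing bonds and at which of them share an atom, at nothing beyond in the molecules; the members hold up to 10 non-hydrogen atoms.

What are you looking at on the left? One molecule is an enamine. Its carbon-carbon double bond joins C7 and C6; C7 carries a methyl group and an amino group, and C6 carries two methyl groups. The other molecule is acetamide. Its C8 carries a methyl group and a doubly bonded oxygen, and its nitrogen, N9, carries two hydrogens and is joined to C8 by the bond that has to go. Which atom lands where? C8 lands on C7, the end of the double bond that carries nitrogen, and N9 lands on C6, the end that carries the two methyl groups. You can read this as the amide's carbon-nitrogen bond being cut and its two ends adding across the double bond, and C7-C6 drops to a single bond in the same step. How many atoms take part in the reacting ring? At the saddle point the reacting atoms C8, C7, C6 and N9 form a ring of four atoms. And what is new in the product, an open chain? C8 is now a ketone carbon bonded to C7. C7 bears that acetyl group, its methyl group, its amino group and C6. C6 bears N9 as a new amino group, its two methyl groups and C7.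

Counted from the separated molecules: electronic energies, gas phase, geometries from B3LYP-D3(BJ)/def2-SVP throughout. The barrier of this step: 58.1 kcal/mol at M06-2X/def2-TZVP; 56.7 kcal/mol at ωB97M-V/def2-TZVP; the move, -1.4 kcal/mol. Eight of ten of the 217 steps of its class computed alike show a move between -2.0 kcal/mol and +0.2 kcal/mol, with a median of -0.9 kcal/mol: this step lies inside that span. The class's median move, -0.9 kcal/mol, is smaller than the allowance, so it is the allowance that counts; take the barrier at M06-2X/def2-TZVP of a next step computed alike and add the median of its class; the barrier at ωB97M-V/def2-TZVP should lie within 1.1 kcal/mol of that: eight of ten or more of the counted steps lay inside. Left as it stands, this step's 58.1 kcal/mol at M06-2X/def2-TZVP lies 1.4 kcal/mol from its barrier at ωB97M-V/def2-TZVP; adding the median gives 57.2 kcal/mol and leaves 0.5 kcal/mol: within the allowance. This step is itself among the 217 steps counted.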